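`FC(F)[C@@H:5]([CH:2]=[CH2:4])[O:6][C:9](C(F)(F)F)=[NH:8]`

The bonds to be made and broken, N8-C4 to be made and O6-C5 to be broken, stand in the labelled reaction `FC(F)[C@@H:5]([CH:2]=[CH2:4])[O:6][C:9](C(F)(F)F)=[NH:8]>>FC(F)/[CH:5]=[CH:2]/[CH2:4][NH:8][C:9](C(F)(F)F)=[O:6]`. As drawn, from left to right, this step is a [3,3]-sigmatropic rearrangement of an allylic imidate to an amide (the Overman type). The reactant is an imidate whose carbon C9 carries the trifluoromethyl group, a double bond to N8 and a single bond to O6. N8 bears one hydrogen. O6 links C9 to C5, a stereocentre that holds a hydrogen, a difluoromethyl group and the vinyl group, in which C2 is attached to C5 and C4 is the methylene end. N8 and C4 stand at the two ends of the chain N8, C9, O6, C5, C2, C4, and O6-C5 lies in its middle. As drawn, C2-C4 drops to a single bond, C5-C2 rises to a double bond, N8-C9 drops to a single bond, and C9-O6 rises to a double bond. The product is a secondary amide: N8 now bears C4, C9 and its hydrogen, C9 is a carbonyl carbon, and C4 is a saturated methylene carbon. C5 is now an alkene carbon bearing a hydrogen and the difluoromethyl group, drawn trans to C4 across C5-C2. In this class one molecule passes through the saddle point; level, geometries and harmonic frequencies: B3LYP-D3(BJ)/def2-SVP, gas phase; both barriers count from the reactant at its lowest located minimum. A barrier with zero-point energy is the electronic barrier plus the change in the energy that vibrations retain at absolute zero. A correction of -0.9 kcal/mol leads from this step's barrier of 31.4 kcal/mol in electronic energy to 30.5 kcal/mol with zero-point energy. 226 of this class's steps give a median correction of -1.2 kcal/mol; their middle four fifths span -1.7 kcal/mol to -0.9 kcal/mol; the step told here lies at the upper end of that range. An estimate for a further step of the class: its electronic barrier with 1.2 kcal/mol taken off, give or take 0.5 kcal/mol; at least four counted steps in five bear that out. Checked on this step itself: 30.2 kcal/mol from the rule, 30.5 kcal/mol from the calculation, a distance of 0.3 kcal/mol, inside the margin.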